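`Fc1ccc([C:4]#[N+:9][CH2-:7])cc1.C1[CH:8]=[CH:3]1`

Student: Which bonds are made and broken in this step, and what do its two sides look like?

Tutor: Two bonds are to be made, C4-C8 and C7-C3, in the reaction `Fc1ccc([C:4]#[N+:9][CH2-:7])cc1.C1[CH:8]=[CH:3]1>>Fc1ccc([C:4]2=[N:9][CH2:7][C@H:3]3C[C@@H:8]23)cc1`. As drawn, from left to right, this step is a 1,3-dipolar cycloaddition of a nitrile ylide to an alkene. No bond is lost outright: C8-C3 drops to a single bond, and the triple bond at C4 becomes a double bond to N9. On the left stand two molecules. In the ylide, C4 carries a para-fluorophenyl ring and the triple bond to N9, and N9 is bonded to C7, a methylene end. N9 bears the formal plus charge and C7 the formal minus charge. The partner is cyclopropene, a three-membered ring in which C8 and C3 are the two alkene carbons, each with one hydrogen, and both are bonded to the ring's methylene carbon. On the right stands one molecule with two fused rings and no formal charges. A five-membered ring runs through C4, N9, C7, C3 and C8, and it shares the C8-C3 edge with the three-membered ring. C4 has the aryl ring, N9 and C8 as its neighbours. C3 and C8 are drawn as stereocentres.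

Only the level of the energy changes: the geometries are those of B3LYP-D3(BJ)/def2-SVP; each reaction energy is taken between the separate, relaxed molecules of the two sides; the comparison is of electronic energies in the gas phase. This step's reaction energy is -99.3 kcal/mol at B3LYP-D3(BJ)/def2-SVP and -105.3 kcal/mol at ωB97M-V/def2-TZVP, a shift of -6.0 kcal/mol. Within the class, over 262 counted steps, the shift has its median at -6.6 kcal/mol; -7.9 kcal/mol to -5.8 kcal/mol holds eight of ten; this step, one of those counted, lies inside that span. For a further step in this class, take 6.6 kcal/mol off its reaction energy at B3LYP-D3(BJ)/def2-SVP to estimate the one at ωB97M-V/def2-TZVP, allowing 1.3 kcal/mol, as far as that span reaches from the median; what the margin covers is the shift's spread among the counted steps, not the error of either level. This step by the rule: -99.3 kcal/mol less 6.6 kcal/mol comes to -105.9 kcal/mol; at ωB97M-V/def2-TZVP the calculation gives -105.3 kcal/mol, a gap of 0.6 kcal/mol, inside the margin.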